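`CC(C)[C:3]#[CH:8].Cl[B:1](Cl)[Cl:6]>>CC(C)/[C:3](=[CH:8]/[B:1](Cl)Cl)[Cl:6]`

`C[C:3]#[CH:8].Cl[B:1](Cl)[Cl:6]>>C/[C:3](=[CH:8]/[B:1](Cl)Cl)[Cl:6]`

Each of the two reactions drawn here, read from left to right, is a haloboration of an alkyne, boron and the halogen adding to one side over four centres.

One group separates the two drawings: the isopropyl member carries an isopropyl group on C3 of the alkyne, and the methyl member carries a methyl group in that place. Each alkyne is a terminal one, with C8 bearing the hydrogen. The partner in both members is boron trichloride, whose boron B1 holds three chlorines, Cl6 among them. The reactions run alike as drawn: C8-B1 forms, C3-Cl6 forms, and B1-Cl6 breaks. The C8-C3 triple bond drops to a double bond. The changed group sits directly on C3, an atom that gains a bond. Each product is an alkene with a dichloroboryl group: C8 carries B1, its two remaining chlorines and the hydrogen, and C3 carries Cl6 and the isopropyl or methyl group.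

Every barrier below is an electronic energy in the gas phase; two barriers that lie 1.0 kcal/mol or less apart count as too close to call; both members' barriers are counted from the separated molecules; each structure is the one optimised at B3LYP-D3(BJ)/def2-SVP, whatever the level of its energy.

The isopropyl member's barrier stands at 13.5 kcal/mol and the methyl member's at 15.7 kcal/mol at M06-2X/def2-TZVP: the isopropyl member has the lower one, by 2.2 kcal/mol.

At ωB97M-V/def2-TZVP the calculation gives 10.9 kcal/mol for the isopropyl member and 13.0 kcal/mol for the methyl member: the two lie 2.1 kcal/mol apart, and the isopropyl member has the lower barrier.

The barriers move by -2.6 kcal/mol for the isopropyl member and by -2.7 kcal/mol for the methyl member between M06-2X/def2-TZVP and ωB97M-V/def2-TZVP; the gap between the two, counted as the methyl member's barrier less the isopropyl member's, changes from +2.2 kcal/mol to +2.1 kcal/mol, by 0.1 kcal/mol.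

For the 35 pairs counted in this class, which 39 reactions make up, a barrier's move has a median size of 2.4 kcal/mol, a gap's move one of 0.4 kcal/mol, and eight of ten gaps move by no more than 0.6 kcal/mol; 29 of the pairs have a gap that is called at M06-2X/def2-TZVP: at ωB97M-V/def2-TZVP the order is kept in 28 of these, turned round in none and too close to call in 1; this pair is one of those counted.

For a further pair of this class, what the gap is at M06-2X/def2-TZVP serves as the estimate at ωB97M-V/def2-TZVP, and 0.6 kcal/mol is what eight of ten keep within; the barriers themselves move at least twice as far: 2.4 kcal/mol in the median against 0.4 kcal/mol; none of these numbers says how accurate either level is.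

With 0.1 kcal/mol, the move of this pair's gap lies within the 0.6 kcal/mol that eight of ten keep; the isopropyl member has the lower barrier at M06-2X/def2-TZVP and at ωB97M-V/def2-TZVP alike: the order holds.

How often such an estimate holds was counted on some computed cases of the class; for further cases it may hold less often.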